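Here is our step for this afternoon, drawn across the board: `CC/[CH:8]=[N+:9](\C)[CH2-:3].CS[C:6]#[C:1]C>>CC[C@@H:8]1[N:9](C)[CH2:3][C:6](SC)=[C:1]1C`. The forecaster reasoned that the molecule on the left has no stabilizing group on either carbon end. It reasoned that the occupied frontier orbital of that molecule should therefore lie high.

As drawn, from left to right, this step is a 1,3-dipolar cycloaddition of an azomethine ylide to an alkyne. Partner A is `[CH2-:3]/[N+:9](C)=[CH:8]/CC`, which bears C3, C8 and N9, and partner B is `C[C:1]#[C:6]SC`, which bears C1 and C6.

Let us read the drawing slowly. Two new bonds form, C8-C1 and C3-C6, and a five-membered ring closes through N9, C3, C6, C1 and C8. C1-C6 is drawn triple on the left and double on the right, with the methyl group on C1 and the methylthio group on C6, and C8-N9 drops from a double to a single bond.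

The forecaster reasoned that both of these groups push electron density into the triple bond. That should leave the orbital gap wider than with an alkyne bearing an ester group. The forecaster expected a barrier clearly above that of an activated alkyne, helped by the energy released on forming two sigma bonds and a ring.

Then come the two contacts. The forecaster expected them to differ. It reasoned that C3 should bond more readily, as the unsubstituted and more carbanionic end of partner A. It reasoned that C8 should trail, since it bears the ethyl group and meets the methyl-bearing C1. The forecaster thought that the sulfur lone pairs on C6 should favour the C3-C6 contact as well. So C3-C6 was expected to be the shorter contact at the saddle point, and C8-C1 was expected to be the longer one. The forecaster reasoned that a step releasing so much energy should reach its saddle point with both forming bonds still long and the alkyne only mildly bent. That would make the transition state early.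

Now we go to the calculation. The saddle point of this step carries a single imaginary frequency of 173i cm-1. We start at the ethyl-bearing carbon, where the optimised structure has C8-C1 at 2.59 Å at the transition state. The forecast of 2.45 Å for C8-C1 came out 0.14 Å too short, which counts as a hit. At the methylene end we find C3-C6 at 2.60 Å. The forecast of 2.25 Å for C3-C6 came out 0.35 Å too short. Follow the mode on to the ring and we reach C8-C1 at 1.53 Å at the product end of the path and C3-C6 at 1.52 Å. Within the mode itself, C8-C1 makes up 51% of the stretching of the two forming bonds in the imaginary mode, and C3-C6 makes up 49% of the stretching of the two forming bonds in the imaginary mode.

Energies go on the board next, and we fix the convention for them: unless something else is named, an energy here is an electronic energy at ωB97M-V/def2-TZVP on geometries from B3LYP-D3(BJ)/def2-SVP in the gas phase and a barrier is counted from the separated molecules. Take the frontier orbitals of the pair. The gap from the HOMO of partner B to the LUMO of partner A at B3LYP-D3(BJ)/def2-SVP, 5.8 eV, is larger than the gap from the HOMO of partner A to the LUMO of partner B at B3LYP-D3(BJ)/def2-SVP, 4.1 eV. What does it cost to bring the partners into shape? The electronic distortion energy of partner B at B3LYP-D3(BJ)/def2-SVP in the gas phase, 5.1 kcal/mol, is larger than that of partner A, 2.7 kcal/mol. Against that cost stands an electronic interaction energy of -13.8 kcal/mol between the two distorted partners at the transition state at B3LYP-D3(BJ)/def2-SVP in the gas phase. For the step as a whole we write down a reaction energy of -93.0 kcal/mol in electronic energy between the separate, relaxed molecules of the two sides at ωB97M-V/def2-TZVP//B3LYP-D3(BJ)/def2-SVP in the gas phase.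

How high is the climb? We count it in two ways. One count gives a barrier of 1.9 kcal/mol in electronic energy above the complex of the two partners at ωB97M-V/def2-TZVP//B3LYP-D3(BJ)/def2-SVP in the gas phase. The other gives a barrier of -3.6 kcal/mol in electronic energy above the separated molecules at ωB97M-V/def2-TZVP//B3LYP-D3(BJ)/def2-SVP in the gas phase. The blind forecast of 12.0 kcal/mol for the barrier in electronic energy above the separated molecules at ωB97M-V/def2-TZVP//B3LYP-D3(BJ)/def2-SVP in the gas phase came out 15.6 kcal/mol too high. Counted from the separated molecules this barrier is negative: the two first bind to a complex 5.5 kcal/mol below them, and the saddle point still lies below where they started.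

One convention more goes on the board. By bond order is meant the Wiberg bond order in the IAO basis, by charge the IAO charge, at B3LYP-D3(BJ)/def2-SVP. The bonds that form carry C8-C1 with a bond order of 0.16 at the transition state and C3-C6 with a bond order of 0.15. Beside them we write C1-C6 with a bond order of 2.54, C8-N9 with a bond order of 1.35 and C3-N9 with a bond order of 1.35. Between the two molecules, partner A has given up 0.15 e of charge at the transition state, and partner B has taken up 0.15 e of charge at the transition state. Our closing question is how far the new bonds have come. Here C8-C1 has made 14% of its change in bond order at the transition state, and C3-C6 has made 13% of its change in bond order. The structure has a synchronicity of 0.95 at the transition state. At the transition state, C8-C1 and C3-C6 are about equally far along. On average the two forming bonds stand at 14% of their change in bond order at the transition state. The blind forecast that the transition state would be early holds: the saddle point is early.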